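What happens to the atoms of this aryl tetrazole when it gives off dinitrogen, and how high is the barrier on the way there?

Start with the groups on the ring, in the reaction as drawn: `COc1cccc(-[n:4]2[n:8][n:1][c:7](C)[n:6]2)c1>>COc1cccc([N-:4][N+:6]#[C:7]C)c1.[N:8]#[N:1]`.

The step drawn here, read from left to right, is a loss of dinitrogen from a 2,5-disubstituted tetrazole to a nitrile imine.

Take the reactant atom by atom. It is a neutral molecule made of two rings joined by one bond. The tetrazole ring has five atoms, four nitrogens and one carbon, and it runs N4, N8, N1, C7, N6 and back to N4. N4 carries the aryl group, a benzene ring with a methoxy group meta to the point of attachment. C7 carries a methyl group. These are the two substituents of the tetrazole ring, and N6 lies between the two atoms that bear them. N8 and N1 are neighbours on the other side of the ring, and neither bears a substituent.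

Two bonds of the ring break: N4-N8 and C7-N1. They are the two ring bonds that tie the pair N8 and N1 to the rest of the molecule, one on each side of the pair. In this step no bond forms between atoms that are apart in the reactant. N8 and N1 make up the second product, dinitrogen, with N8-N1 drawn as a triple bond. The benzene ring and its methoxy group are drawn the same on both sides of the arrow. The other product is an open chain of three reacting atoms, N4, N6 and C7, with N6 in the middle: N4 keeps the aryl group and now bears a formal negative charge, N6 bears a formal positive charge, and C7-N6 is drawn as a triple bond, with the methyl group on C7.

Both barriers count from the minimum at the reactant end of the path, at B3LYP-D3(BJ)/def2-SVP, with geometries and harmonic frequencies of that level, as an ideal gas at 298.15 K and 1 atm; in this class one molecule passes through the saddle point. The Gibbs free energy of activation is the electronic barrier plus the changes in zero-point energy and thermal enthalpy, plus the entropy term, which is minus the temperature times the change in entropy. This reaction's barrier: 39.3 kcal/mol in electronic energy, 35.0 kcal/mol in free energy; the correction is -4.3 kcal/mol. By itself the entropy term is -1.4 kcal/mol: on one molecule's way to the saddle point, translation and nearly all rotation stay as they were. Four in five of 56 counted reactions of the class show a correction from -4.9 kcal/mol to -3.9 kcal/mol, median -4.3 kcal/mol; here it lies inside that range. For a further reaction of the class: its electronic barrier less 4.3 kcal/mol, margin 0.6 kcal/mol: enough in at least four of five counted reactions. For this reaction the median correction gives 35.0 kcal/mol, the computed barrier 35.0 kcal/mol: a gap of 0.0 kcal/mol, inside the margin.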